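Start with the groups in the drawing `CC(C)/[CH:1]=[S+:5]/[O-:8].C[C:4](c1ncco1)=[CH2:3]>>CC(C)[C@@H:1]1[S:5][O:8][CH2:3][C@:4]1(C)c1ncco1`: C1 carries an isopropyl group and one hydrogen and is double-bonded to S5, which bears a formal plus charge and holds O8 with its formal minus charge. On the other partner, C4 carries a methyl group and the oxazole ring, and C3 is a bare methylene end. Read across the arrow, C1 meets C4 and O8 meets C3, so a ring of five atoms closes through C1, S5, O8, C3 and C4. C1-C4 and O8-C3 are the new bonds, while C1-S5 and C4-C3 each drop to a single bond. C4 ends up with four carbon neighbours.

As drawn, from left to right, this step is a 1,3-dipolar cycloaddition of a sulfine (a thiocarbonyl oxide) to an alkene.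

The forecaster reasoned that a sulfine is a dipole of limited power and that this alkene carries two substituents on one carbon. It expected the height of the barrier to rest on those two points. The forecaster expected a clearly downhill step because two new single bonds replace two pi bonds. It thought the carbon-sulfur pi bond weak. It reasoned that the weak sulfur-oxygen single bond and the new ring would temper the gain.

Now for energies: barriers are counted from the separated molecules; unless something else is named they are given in electronic energy, in the gas phase, at ωB97M-V/def2-TZVP//B3LYP-D3(BJ)/def2-SVP. For the climb itself, the calculation arrives at a barrier in electronic energy above the separated molecules at ωB97M-V/def2-TZVP//B3LYP-D3(BJ)/def2-SVP in the gas phase that comes to 18.4 kcal/mol. The blind forecast of 19.0 kcal/mol for the barrier in electronic energy above the separated molecules at ωB97M-V/def2-TZVP//B3LYP-D3(BJ)/def2-SVP in the gas phase lies 0.6 kcal/mol over the calculated value and counts as a hit.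

Bare electronic energy is one of several ways to quote this same saddle point. Counting zero-point energy yields a barrier in electronic energy with zero-point energy above the separated molecules at ωB97M-V/def2-TZVP//B3LYP-D3(BJ)/def2-SVP in the gas phase that comes to 19.8 kcal/mol. Enthalpy gives a barrier in enthalpy above the separated molecules at ωB97M-V/def2-TZVP//B3LYP-D3(BJ)/def2-SVP in the gas phase that comes to 19.1 kcal/mol. Free energy comes next, with a barrier in free energy (harmonic, 1 atm) above the separated molecules at ωB97M-V/def2-TZVP//B3LYP-D3(BJ)/def2-SVP in the gas phase that comes to 33.8 kcal/mol.

Grimme's treatment of low modes gives each vibration an entropy between that of a harmonic oscillator and that of a free rotor, the softer the vibration the closer to the rotor, while zero-point energy and enthalpy stay harmonic. That treatment gives a barrier in free energy (low modes after Grimme, 1 atm) above the separated molecules at ωB97M-V/def2-TZVP//B3LYP-D3(BJ)/def2-SVP in the gas phase that comes to 34.3 kcal/mol. A change of standard state leaves a barrier in free energy (harmonic, 1 M) above the separated molecules at ωB97M-V/def2-TZVP//B3LYP-D3(BJ)/def2-SVP in the gas phase that comes to 31.9 kcal/mol. The low-mode version reads as a barrier in free energy (low modes after Grimme, 1 M) above the separated molecules at ωB97M-V/def2-TZVP//B3LYP-D3(BJ)/def2-SVP in the gas phase that comes to 32.4 kcal/mol.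

All of these count from the separated molecules. The two partners can also sit together in a complex at the reactant end of the path, and from there the climb is a barrier in electronic energy above the complex of the two partners at ωB97M-V/def2-TZVP//B3LYP-D3(BJ)/def2-SVP in the gas phase that comes to 24.4 kcal/mol. That same zero yields a barrier in free energy (low modes after Grimme, 1 atm) above the complex of the two partners at ωB97M-V/def2-TZVP//B3LYP-D3(BJ)/def2-SVP in the gas phase that comes to 26.7 kcal/mol. Counted from the complex of the two partners the barrier in electronic energy at B3LYP-D3(BJ)/def2-SVP in the gas phase is 9.3 kcal/mol higher than counted from the separated molecules. Keep basis-set superposition in mind: with a double-zeta basis, partners that sit close use each other's basis functions, so the complex and the saddle point both come out a few kcal/mol too low relative to the separated molecules.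

The path ends with a reaction energy of -22.1 kcal/mol in electronic energy between the minima at the two ends of the path at ωB97M-V/def2-TZVP//B3LYP-D3(BJ)/def2-SVP in the gas phase. The calculation also has a reaction energy of -25.8 kcal/mol in electronic energy between the minima at the two ends of the path at B3LYP-D3(BJ)/def2-SVP in the gas phase. The step delivers a reaction energy of -30.8 kcal/mol in electronic energy between the separate, relaxed molecules of the two sides at ωB97M-V/def2-TZVP//B3LYP-D3(BJ)/def2-SVP in the gas phase. The blind forecast of -28.0 kcal/mol for the reaction energy in electronic energy between the separate, relaxed molecules of the two sides at ωB97M-V/def2-TZVP//B3LYP-D3(BJ)/def2-SVP in the gas phase lies 2.8 kcal/mol over the calculated value.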